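Start with what the forecaster could see. It had the drawn structures, the list of bonds that change, and the question. It had no energy, no distance and no bond order from any calculation. You are in the same position for the next few minutes, so look at the reactant `C=[CH:9][CH:1](N)[CH:3]=O` with me.

C1 carries the amino group, the formyl carbon C3 and the vinyl carbon C9. H9 sits on C9. In the products `C=[C:9]=[CH:1]N` and `[CH2:3]=O` the hydrogen has moved to C3 and the formyl carbon has left C1. What has to happen, bond by bond? C9-H9 breaks, C3-H9 forms, and C1-C3 breaks. How many atoms take part in the cycle? H9, C9, C1 and C3: a ring of four atoms at the transition state.

From that ring the forecaster reasoned toward the barrier. It thought that a hydrogen transfer across four centres would be orbitally awkward and expensive. The forecaster argued that the bonds given up should outweigh the bonds won in return. It reasoned that the amino group on C1 and the carbonyl oxygen could take up some developing charge, and that this would bring the cost below that of a purely homolytic cleavage. For the geometry, the forecaster inferred from the energetic cost that the saddle point should look like the products. It expected C1-C3 to be almost gone there, and it expected H9 to stand closer to C3 than to C9. The forecaster concluded that the transition state would be late.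

Now the calculation, one item at a time, geometry ahead of energy. Where does the migrating hydrogen stand? The optimised saddle point has a C3-H9 distance of 1.26 Å at the transition state, against a C3-H9 distance of 1.12 Å at the product end of the path. The blind forecast of 1.42 Å for C3-H9 at the transition state was 0.16 Å too long. On the other side of the hydrogen, C9-H9 at the transition state, 1.53 Å, is longer than C3-H9, 1.26 Å.

What about the carbon skeleton? The bond to the formyl carbon starts with a C1-C3 distance of 1.53 Å at the reactant end of the path and reaches a C1-C3 distance of 1.84 Å at the transition state. For this distance, the forecast of 2.22 Å for C1-C3 was 0.38 Å too long.

How high is the saddle point? A convention is needed here: the level is M06-2X/def2-TZVP//B3LYP-D3(BJ)/def2-SVP in the gas phase and the energies are given in electronic energy, unless something else is named; a barrier is counted from the minimum at the reactant end of the path. Across the three functionals, keeping the structures of the saddle point and of the minima on both sides as B3LYP-D3(BJ)/def2-SVP gave them, the barrier in electronic energy above the minimum at the reactant end of the path in the gas phase is 85.4 kcal/mol at B3LYP-D3(BJ)/def2-SVP, 87.2 kcal/mol at ωB97M-V/def2-TZVP and 86.2 kcal/mol at M06-2X/def2-TZVP. The blind forecast of 75.0 kcal/mol for the barrier in electronic energy above the minimum at the reactant end of the path at M06-2X/def2-TZVP//B3LYP-D3(BJ)/def2-SVP in the gas phase was 11.2 kcal/mol too low.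

One question remains: how far along is the whole event at the top? Another convention: charges are IAO charges and bond orders are Wiberg bond orders in the IAO basis, at B3LYP-D3(BJ)/def2-SVP. Take the bonds singly. C9-H9 has made 73% of its change in bond order at the transition state, and C3-H9 has made 62% of its change in bond order. C1-C3 has made 44% of its change in bond order. Over the set, the three forming and breaking bonds have made 60% of their change in bond order on average. As for where that places the saddle point, the blind forecast that the transition state would be late does not hold: this is a central transition state.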